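Exam question: trace the reaction `CC(=O)[CH:5]=[N+:7]=[N-:9].Clc1ccc(C[C:6]#[CH:4])cc1>>CC(=O)[C@H:5]1[N:7]=[N:9][C:6](Cc2ccc(Cl)cc2)=[CH:4]1` along its path and state where its transition state lies and how high it stands.

At the transition state the reacting atoms form a ring of five atoms: C5, N7, N9, C6 and C4. C5, N7 and N9 come from the diazo compound `CC(=O)[CH:5]=[N+:7]=[N-:9]`: C5 carries one hydrogen and an acetyl group and is double-bonded to N7, and N7 is double-bonded to N9. N7 bears the formal positive charge and N9 the formal negative charge. C4 and C6 come from the alkyne `[CH:4]#[C:6]Cc1ccc(Cl)cc1`: C4 is the terminal carbon with its hydrogen, C6 carries the chlorobenzyl group, and a triple bond joins the two.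

The step drawn here, read from left to right, is a 1,3-dipolar cycloaddition of a diazo compound to an alkyne.

Two bonds form, C5-C4 and N9-C6, and they close the ring. Each joins an end of the chain C5, N7, N9 to an end of the alkyne: C5 goes to the terminal C4, and N9 goes to C6. In the product `CC(=O)[C@@H:5]1[CH:4]=[C:6](Cc2ccc(Cl)cc2)[N:9]=[N:7]1`, C5-N7 drops to a single bond and C4-C6 stands as a double bond. The hydrogen and the acetyl group stay on C5, the chlorobenzyl group stays on C6, and the hydrogen stays on C4.

Two conventions apply to the path. The setting, unless another is named: electronic energy, B3LYP-D3(BJ)/def2-SVP, the gas phase, with a barrier measured from the complex of the two partners. Bond orders are Wiberg bond orders in the IAO basis.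

Where does the transition state lie? The transition state is reached at 32% of the stretch of the path in which the bonds change. The atom pairs to look at there are C5 with C4 and N9 with C6: the point at 32% of the stretch of the path in which the bonds change has an electronic energy at B3LYP-D3(BJ)/def2-SVP in the gas phase of 21.4 kcal/mol above the complex of the two partners, with 2.20 Å for C5-C4 (bond order 0.32), 2.26 Å for N9-C6 (0.28). At this point the carbonyl group on C5 is s-trans, with its oxygen on the side of its bond to C5 away from the double bond C5-N7.

How far have the forming bonds come there? At the transition state the two forming bonds stand, on average, at 28% of their change in bond order; under 40% counts as early and over 60% as late, so it is early; the per cent of the stretch measures something else, the place on the way.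

How high is the climb to this transition state? The calculation gives a barrier of 21.4 kcal/mol at B3LYP-D3(BJ)/def2-SVP in the gas phase, in electronic energy, above the complex of the two partners. Beside it stands a barrier of 23.6 kcal/mol at ωB97M-V/def2-TZVP//B3LYP-D3(BJ)/def2-SVP in the gas phase, in electronic energy, above the complex of the two partners.

The path runs in one stage.

Then C5-C4 and N9-C6 are the bonds to look at: the point at 98% of the stretch of the path in which the bonds change has an electronic energy at B3LYP-D3(BJ)/def2-SVP in the gas phase of 33.8 kcal/mol below the complex of the two partners, with 1.53 Å for C5-C4 (bond order 0.99), 1.56 Å for N9-C6 (0.99).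

The path goes on beyond the point at 98% of that stretch: the energy there is still 6.6 kcal/mol above the minimum at the product end of the path.

The path has a -40.4 kcal/mol reaction energy at B3LYP-D3(BJ)/def2-SVP in the gas phase, in electronic energy, between the minima at the two ends of the path.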